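`Fc1cccc([N:6]=[N+:9]=[N-:4])c1.CO[CH:1]=[CH2:7]`

The ring in which the bonds change holds five atoms: N6, N9 and N4 of the azide chain, and C1 and C7 of the alkene. The reaction as drawn is `Fc1cccc([N:6]=[N+:9]=[N-:4])c1.CO[CH:1]=[CH2:7]>>CO[C@@H:1]1[N:6](c2cccc(F)c2)[N:9]=[N:4][CH2:7]1`. The step drawn here, read from left to right, is a 1,3-dipolar cycloaddition of an azide to an alkene.

In the azide `[N-:4]=[N+:9]=[N:6]c1cccc(F)c1`, N6 carries the aromatic ring, on which the fluorine stands meta to the azide chain. N9, in the middle of the chain, bears the formal positive charge, and N4, at its end, bears the formal negative charge. In the alkene `[CH2:7]=[CH:1]OC`, C1 carries the methoxy group and C7 is the methylene end of the double bond. Two bonds form, N6-C1 and N4-C7. In the drawing, N6-N9 drops to a single bond, and C1-C7 drops to a single bond as well. The product `CO[C@H:1]1[CH2:7][N:4]=[N:9][N:6]1c1cccc(F)c1` carries a five-membered ring with three nitrogens in a row and two carbons. In that ring, C1 bears the methoxy group, C7 is a methylene group bonded to N4, and a double bond joins N9 and N4. The methoxy oxygen stays on C1 and the fluorine stays on the aromatic ring, so neither of those bonds belongs to the change. Two matters stay open along the path: the place of the transition state, and the sequence of the two new bonds.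

What follows is electronic energy at B3LYP-D3(BJ)/def2-SVP in the gas phase, with each barrier counted from the complex of the two partners, wherever nothing else is named. Likewise, the charges are IAO charges and the bond orders are of Wiberg's kind, in the IAO basis. The atom pairs to look at are N6 with C1 and N4 with C7: once 4% of the stretch of the path in which the bonds change lies behind, the electronic energy at B3LYP-D3(BJ)/def2-SVP in the gas phase has come to 10.0 kcal/mol above the complex of the two partners; N6-C1 measures 2.54 Å (bond order 0.05), N4-C7 measures 2.58 Å (0.07).

Where does the transition state lie? The transition state comes at 40% of the stretch of the path in which the bonds change. The calculation gives a barrier of 17.6 kcal/mol at B3LYP-D3(BJ)/def2-SVP in the gas phase, in electronic energy, above the complex of the two partners for reaching it. Beside it stands a barrier of 22.7 kcal/mol at ωB97M-V/def2-TZVP//B3LYP-D3(BJ)/def2-SVP in the gas phase, in electronic energy, above the complex of the two partners. How far have the two forming bonds come at this saddle point? At the transition state the two forming bonds stand, on average, at 34% of their change in bond order; under 40% counts as early and over 60% as late, so it is early; the per cent of the stretch measures something else, the place on the way. Which of the two, N6-C1 or N4-C7, has come further there? At the transition state, N4-C7 is further along than N6-C1.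

Do N6-C1 and N4-C7 change together or one after the other? Along the path N4-C7 changes before N6-C1. In numbers, N4-C7 is half changed at 44% of the stretch of the path in which the bonds change, and N6-C1 is half changed at 63% of that stretch. The path runs in one stage.

The bonds to read now are N6-C1 and N4-C7: once 97% of the stretch of the path in which the bonds change lies behind, the electronic energy at B3LYP-D3(BJ)/def2-SVP in the gas phase has come to 10.9 kcal/mol below the complex of the two partners; N6-C1 measures 1.63 Å (bond order 0.84), N4-C7 measures 1.48 Å (0.99). From the point at 97% of that stretch the energy has 12.4 kcal/mol yet to fall to the minimum at the product end of the path. Over the step as drawn, the calculation gives a reaction energy of -23.3 kcal/mol at B3LYP-D3(BJ)/def2-SVP in the gas phase, in electronic energy, between the minima at the two ends of the path.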